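Let us start with what the forecaster has in front of it: the structures, the bonds that change, the level, the medium and the question, and no number from the calculation. We draw the step on the board: `C[C:2]([CH:7]=[CH2:8])=[CH2:4].Fc1ccc(C[CH:5]=[O:6])cc1>>C[C:2]1=[CH:7][CH2:8][C@H:5](Cc2ccc(F)cc2)[O:6][CH2:4]1`. The step drawn here, read from left to right, is a hetero-Diels-Alder reaction of a diene with a heterodienophile. Partner A is `[CH2:8]=[CH:7][C:2](=[CH2:4])C`, which bears C2, C4, C7 and C8, and partner B is `[O:6]=[CH:5]Cc1ccc(F)cc1`, which bears C5 and O6.

What can we all read off the drawing? C2 carries the methyl group, and C5 is the aldehyde carbon, with the fluorinated benzyl arm on it. Two bonds form, C8-C5 and C4-O6, and the product is a six-membered ring that holds the oxygen. C7-C2 gains double-bond character, C8-C7 and C2-C4 drop to single bonds, and C5-O6 drops to a single bond.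

Now we follow the forecaster. The forecaster reasoned that an aldehyde with no activating group would be a poor partner for a diene. It reasoned that a single methyl group would activate the diene only modestly. The forecaster thought that the methyl group on C2 would enrich C4 most, and that C4 would prefer the carbonyl carbon. In the forecaster's view the path as drawn, with C4 going to oxygen and C8 to carbon, would be the less favourable orientation. The forecaster reasoned that each of these points should push the barrier upward.

For the geometry, the forecaster expected the carbon-carbon bond to form ahead of the carbon-oxygen bond, through nucleophilic attack of the diene end on the carbonyl carbon. It reasoned that the oxygen end would lag because a carbonyl oxygen would be a poor electrophile. It expected a clearly longer distance at C4-O6 than at C8-C5. The forecaster concluded that both bonds would be partly formed and neither close to its final length, and that the transition state would lie in the central region.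

Now to the saddle point itself, the endo one, with the reacting atoms in a ring of six atoms. The calculation finds a single imaginary frequency of 561i cm-1, and along the path the bonds change in one stage.

We take the carbon-carbon contact to begin with. The optimised structure has C8-C5 at 2.01 Å at the transition state. The forecast of 2.05 Å for C8-C5 turned out 0.04 Å too long, which counts as a hit.

On the oxygen side, the same structure has C4-O6 at 2.08 Å. The forecast of 2.30 Å for C4-O6 turned out 0.22 Å too long. For comparison we set beside these C8-C5 at 1.54 Å at the product end of the path and C4-O6 at 1.42 Å.

The next question needs a scale, and here the bond orders are of Wiberg's kind, in the IAO basis and the charges are IAO charges, at B3LYP-D3(BJ)/def2-SVP. The carbon chain of partner A shows C7-C2 with a bond order of 1.38 at the transition state, C8-C7 with a bond order of 1.41 and C2-C4 with a bond order of 1.47. The carbonyl group of partner B shows C5-O6 with a bond order of 1.44. The two new bonds come in with C8-C5 with a bond order of 0.49 and C4-O6 with a bond order of 0.33. In terms of progress, C8-C5 has covered 49% of the way to its product bond order, and C4-O6 has covered 34% of the way to its product bond order. On average the two forming bonds stand at 42% of their change in bond order. C8-C5 is further along than C4-O6 at the transition state. The blind forecast that the transition state would be central holds: this is a central transition state.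

What passes between the molecules? In the computed structure, partner A has given up 0.22 e of charge at the transition state, and partner B has taken up 0.22 e of charge at the transition state. For the frontier orbitals, the gap from the HOMO of partner B to the LUMO of partner A at B3LYP-D3(BJ)/def2-SVP, 6.0 eV, is larger than the gap from the HOMO of partner A to the LUMO of partner B at B3LYP-D3(BJ)/def2-SVP, 5.5 eV.

Now the energies, and unless something else is named, an energy here is an electronic energy at PBE0-D3(BJ)/def2-TZVP on geometries from B3LYP-D3(BJ)/def2-SVP in the gas phase and a barrier is counted from the separated molecules. We begin with what the reshaping of each molecule costs. In the calculation, the electronic distortion energy of partner B at B3LYP-D3(BJ)/def2-SVP in the gas phase, 15.5 kcal/mol, is smaller than that of partner A, 27.6 kcal/mol. The full balance at the saddle point runs like this: the 27.6 kcal/mol of electronic energy to distort partner A, the 15.5 kcal/mol of electronic energy to distort partner B and the electronic interaction energy of -25.5 kcal/mol between them add up to the barrier of 17.6 kcal/mol in electronic energy above the separated molecules at B3LYP-D3(BJ)/def2-SVP in the gas phase. The step as a whole carries a -32.1 kcal/mol reaction energy in electronic energy between the separate, relaxed molecules of the two sides at PBE0-D3(BJ)/def2-TZVP//B3LYP-D3(BJ)/def2-SVP in the gas phase.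

That leaves the climb itself. The calculation gives the step a 19.9 kcal/mol barrier in electronic energy above the separated molecules at PBE0-D3(BJ)/def2-TZVP//B3LYP-D3(BJ)/def2-SVP in the gas phase. The blind forecast of 28.0 kcal/mol for the barrier in electronic energy above the separated molecules at PBE0-D3(BJ)/def2-TZVP//B3LYP-D3(BJ)/def2-SVP in the gas phase turned out 8.1 kcal/mol too high.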